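`c1c[n:4]ccc1C1CCC1.C[C:2](=[O:6])[O:9][OH:1]`

Four bonds to make and break, N4-O1, H1-O6, O1-H1 and O1-O9, all in this drawing: `c1c[n:4]ccc1C1CCC1.C[C:2](=[O:6])[O:9][OH:1]>>c1c[n+:4]([O-:1])ccc1C1CCC1.C[C:2]([OH:6])=[O:9]`.

As drawn, from left to right, this step is an oxidation of a pyridine at nitrogen to its N-oxide by a peracid.

Notes for later, structures start to end. The pyridine is a six-membered ring of five carbons and one nitrogen, and the carbon opposite the nitrogen carries a cyclobutyl group, a saturated ring of four carbons. N4 is that ring nitrogen: neutral, bonded to its two ring carbon neighbours, with no hydrogen and no substituent on it. The two carbons flanking N4 bear only hydrogen. The peracid is a short chain: a methyl group on C2, C2 double-bonded to O6 and single-bonded to O9, O9 single-bonded to O1, and O1 capped by H1. O1 is the outer oxygen of the peroxide link, bonded to O9 and H1 and nothing else. O6 carries no hydrogen and has C2 as its one neighbour.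

Now the changes. N4-O1 forms, a new bond from the ring nitrogen to the peroxide oxygen that carried H1. O1-O9 breaks, and O1-H1 breaks as well. H1-O6 forms on the carbonyl oxygen of the peracid. C2-O6 drops to a single bond, and O9-C2 rises to a double bond.

New in the products: N4 bears O1 and a formal plus charge, and O1 bears a formal minus charge, with N4 as its one neighbour. The other product is acetic acid, with O9 as its carbonyl oxygen and O6 as its hydroxyl oxygen.

The two barriers told here count from the separated molecules; in this class two molecules meet at the saddle point; all at B3LYP-D3(BJ)/def2-SVP, geometries and harmonic frequencies too, as ideal gases at 298.15 K and 1 atm each.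

A Gibbs free energy of activation adds to the electronic barrier the changes in zero-point energy, thermal enthalpy and, times minus the temperature, entropy.

This step's barrier goes from 11.6 kcal/mol in electronic energy to 21.6 kcal/mol in free energy: by +10.0 kcal/mol.

The entropy term alone comes to +10.1 kcal/mol: at the saddle point two molecules move as one unit, and free motion has turned into vibration.

Among 58 steps of this class the correction runs from +9.7 kcal/mol to +12.4 kcal/mol in four cases of five, with +10.2 kcal/mol as its median; the step told here lies inside that range.

Add 10.2 kcal/mol to a further step's electronic barrier to estimate its barrier in free energy; of the class's counted steps at least four in five lay within the margin, 2.2 kcal/mol.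

For this step the sum is 21.8 kcal/mol, the computed barrier 21.6 kcal/mol: a gap of 0.2 kcal/mol, inside the margin.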